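How high is the barrier of this rearrangement, and what does that number count from?

Start with the drawing, `CN(C)c1ccc([C@H:9]([CH:3]=[CH2:7])[O:8][C:6]#[N:4])cc1>>CN(C)c1ccc(/[CH:9]=[CH:3]\[CH2:7][N:4]=[C:6]=[O:8])cc1`. C9 bears a hydrogen, the para-dimethylaminophenyl ring, the vinyl carbon C3 and the oxygen O8. C3 is joined by its double bond to C7, a methylene end. O8 carries the cyano group, with C6 triple-bonded to N4. As drawn, from left to right, this step is a [3,3]-sigmatropic rearrangement of an allylic cyanate or thiocyanate to an isocyanate or isothiocyanate. Reading the two sides against each other, N4-C7 forms and O8-C9 breaks. C9-C3 rises to a double bond, C3-C7 drops to a single bond, C6-N4 drops to a double bond and C6-O8 rises to a double bond. The reacting atoms C9, C3, C7, N4, C6 and O8 form a ring of six atoms at the transition state.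

From these structures the forecaster reasoned that positive character would build on C9 as O8-C9 lengthened. It reasoned that the aryl ring with its amino group would stabilize that charge. The forecaster expected this help to loosen the breaking bond and to lower the barrier below that of a simple alkyl-substituted allyl cyanate. It judged that the bare methylene end at C7 would put little in the way of the forming bond. For the overall energy, the forecaster reasoned that the oxygen-bound nitrile would be much less stable than the isocyanate, and that the change would run strongly downhill. It expected conjugation of the product alkene with the aryl ring to add stabilization. The forecaster assumed that the cis geometry and the loss of the terminal vinyl group would cost little.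

Now the height of the climb needs a convention. Energies are given in electronic energy at ωB97M-V/def2-TZVP//B3LYP-D3(BJ)/def2-SVP in the gas phase and a barrier is counted from the reactant at its lowest located minimum, unless something else is named. On that convention the calculation finds a 16.1 kcal/mol barrier at ωB97M-V/def2-TZVP//B3LYP-D3(BJ)/def2-SVP in the gas phase, in electronic energy, above the reactant at its lowest located minimum. On the height of the climb, the blind forecast of 17.0 kcal/mol for the barrier in electronic energy above the reactant at its lowest located minimum at ωB97M-V/def2-TZVP//B3LYP-D3(BJ)/def2-SVP in the gas phase lies 0.9 kcal/mol over the calculated value and counts as a hit.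

A second starting point stands on the path itself, the minimum at its reactant end. The same saddle point carries a 13.8 kcal/mol barrier at ωB97M-V/def2-TZVP//B3LYP-D3(BJ)/def2-SVP in the gas phase, in electronic energy, above the minimum at the reactant end of the path.

The next variable is the level of theory. With the saddle point and the minima on both sides kept as optimised at B3LYP-D3(BJ)/def2-SVP, the barrier in electronic energy above the reactant at its lowest located minimum in the gas phase comes to 9.1 kcal/mol at B3LYP-D3(BJ)/def2-SVP, 10.1 kcal/mol at B3LYP/6-31G(d), 7.2 kcal/mol at B3LYP-D3(BJ)/def2-TZVP, 14.1 kcal/mol at ωB97X-D/6-311+G(d,p) and 16.1 kcal/mol at ωB97M-V/def2-TZVP. The single moves can be read one at a time. In electronic energy in the gas phase, the change from B3LYP-D3(BJ)/def2-SVP to B3LYP/6-31G(d)//B3LYP-D3(BJ)/def2-SVP moves the barrier, counted from the reactant at its lowest located minimum, by 1.0 kcal/mol: the two values count as about the same. With the functional kept and the basis changed, in electronic energy in the gas phase, the change from B3LYP-D3(BJ)/def2-SVP to B3LYP-D3(BJ)/def2-TZVP//B3LYP-D3(BJ)/def2-SVP lowers the barrier, counted from the reactant at its lowest located minimum, by 1.9 kcal/mol. With the functional changed as well, in electronic energy in the gas phase, the change from B3LYP-D3(BJ)/def2-SVP to ωB97X-D/6-311+G(d,p)//B3LYP-D3(BJ)/def2-SVP raises the barrier, counted from the reactant at its lowest located minimum, by 5.0 kcal/mol.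

Where does the step lead? The path has a -27.5 kcal/mol reaction energy at ωB97M-V/def2-TZVP//B3LYP-D3(BJ)/def2-SVP in the gas phase, in electronic energy, between the minima at the two ends of the path. It also has a -33.5 kcal/mol reaction energy at B3LYP-D3(BJ)/def2-SVP in the gas phase, in electronic energy, between the minima at the two ends of the path. The step has a -26.4 kcal/mol reaction energy at ωB97M-V/def2-TZVP//B3LYP-D3(BJ)/def2-SVP in the gas phase, in electronic energy, between the reactant and the product, each at its lowest located minimum. The blind forecast of -28.0 kcal/mol for the reaction energy in electronic energy between the reactant and the product, each at its lowest located minimum at ωB97M-V/def2-TZVP//B3LYP-D3(BJ)/def2-SVP in the gas phase lies 1.6 kcal/mol under the calculated value and counts as a hit.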